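Question: for the step `C[C:6]([CH3:5])=[C:9](C)[CH-:4][N+:10]#[C:7]c1ccccc1>>C[C:6](=[CH2:5])/[C:9](C)=[CH:4]\[N:10]=[CH:7]\c1ccccc1`, what is the barrier in each of two calculations, how does this step stand among the steps of its class, and what allowance applies to a next step of that class?

In the ylide `C[C:6]([CH3:5])=[C:9](C)[CH-:4][N+:10]#[C:7]c1ccccc1`, C5 is a methyl carbon on C6, and C6 bears a second methyl group as well. C9, double-bonded to C6, carries one methyl group and C4. C4 carries one hydrogen and the formal negative charge, and it is bonded to N10, which carries the formal positive charge. N10 is triple-bonded to C7, and C7 bears the phenyl group.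

The step drawn here, read from left to right, is a [1,6] shift of hydrogen from a methyl group, cis to the dipole on the far carbon of the vinyl group, to the nitrile carbon of a C-vinyl nitrile ylide, giving a 2-azatriene.

The H5-C5 bond breaks and the H5-C7 bond forms. C5-C6 rises to a double bond, C6-C9 drops to a single bond, and C9-C4 rises to a double bond. The product `[CH2:5]=[C:6](C)/[C:9](C)=[CH:4]\[N:10]=[CH:7]\c1ccccc1` is neutral: C5 is now a methylene end, and C7 bears the former H5 and the phenyl group and is double-bonded to N10.

The geometries come from B3LYP-D3(BJ)/def2-SVP; the barriers, electronic energies in the gas phase, count from the reactant at its lowest located minimum. From B3LYP-D3(BJ)/def2-SVP to B3LYP-D3(BJ)/def2-TZVP this step's barrier goes from 11.5 kcal/mol to 12.8 kcal/mol: by +1.3 kcal/mol. Computed alike, 166 steps of its class show a median move of +1.4 kcal/mol; between +1.1 kcal/mol and +1.7 kcal/mol fall eight of ten moves: this step lies inside that span. The B3LYP-D3(BJ)/def2-TZVP barrier of a next step computed alike is estimated from its B3LYP-D3(BJ)/def2-SVP barrier by adding the class's median, and 0.3 kcal/mol is the allowance: it held in eight of ten or more of these steps. Two distances for this step: 1.3 kcal/mol between its barriers at B3LYP-D3(BJ)/def2-SVP and at B3LYP-D3(BJ)/def2-TZVP as they stand, 0.1 kcal/mol once the median is added (12.9 kcal/mol): the latter is within the allowance. This step is itself among the 166 steps counted.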